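In the step `COC(=O)[c:3]1[n:6][n:4][cH:1][n:5][n:2]1.CC[C:7]#[C:9]C>>CC[C:7]1=[C:9](C)[C@@:3]2(C(=O)OC)[N:6]=[N:4][C@@H:1]1[N:5]=[N:2]2`, the ester group sits on C3 of the azine and a hydrogen on C1, while the alkyne carries an ethyl group on C7 and a methyl group on C9. The step drawn here, read from left to right, is a Diels-Alder reaction of an azine with an alkyne. On the left stand two molecules. The azine, `COC(=O)[c:3]1[n:6][n:4][cH:1][n:5][n:2]1`, is a six-membered ring of two carbons and four nitrogens, with its atoms in the order C3, N6, N4, C1, N5, N2; two nitrogens separate C3 from C1 on either path round the ring. The ester is a methyl ester, joined to C3 through its carbonyl carbon. The alkyne, `C[C:9]#[C:7]CC`, is an open chain of five carbons, with the triple bond C7-C9 between its ethyl and methyl groups. On the right stands one bicyclic molecule, `CC[C:7]1=[C:9](C)[C@:3]2(C(=O)OC)[N:2]=[N:5][C@H:1]1[N:4]=[N:6]2`. Two bonds form: C3-C9 joins the ester-bearing carbon to the methyl-bearing alkyne carbon, and C1-C7 joins the hydrogen-bearing ring carbon to the ethyl-bearing alkyne carbon. No pair of atoms bonded on the left is parted on the right; the other changes are changes of bond order. C7-C9 is a double bond in the product. N2-N5 and N6-N4 rise to double bonds. C3-N2, C3-N6, N5-C1 and N4-C1 drop to single bonds. C3 and C1 are the bridgeheads of the product, linked by three bridges of two atoms each: one of two carbons and two of two nitrogens. Both levels are run on one set of geometries, from B3LYP-D3(BJ)/def2-SVP; the comparison is of electronic energies in the gas phase; a reaction energy is the difference between the separate, relaxed molecules of the two sides. For this step the calculation gives a reaction energy of -40.4 kcal/mol at B3LYP-D3(BJ)/def2-SVP and of -35.4 kcal/mol at B3LYP-D3(BJ)/def2-TZVP, a shift of +5.0 kcal/mol. Within the class, over 182 counted steps, the shift has a median of +5.2 kcal/mol, eight of ten from +4.1 kcal/mol to +6.1 kcal/mol; this step is among those counted and lies inside that span. As to a further step of the class, the class's rule gives that step's reaction energy at B3LYP-D3(BJ)/def2-TZVP as the one at B3LYP-D3(BJ)/def2-SVP plus 5.2 kcal/mol, with a margin of 1.1 kcal/mol, that span's farthest reach from its median; what the margin covers is the shift's spread among the counted steps, not the error of either level. On this step: -40.4 kcal/mol plus 5.2 kcal/mol gives -35.2 kcal/mol; at B3LYP-D3(BJ)/def2-TZVP the calculation gives -35.4 kcal/mol; the two values lie 0.2 kcal/mol apart, inside the margin; the rule aside, 5.0 kcal/mol separates the value at B3LYP-D3(BJ)/def2-SVP from the value at B3LYP-D3(BJ)/def2-TZVP.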